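Look at this step with me, and read it from the structures alone: `c1(-c2cccc(OC)c2)nc2ccc(cc2[c:7](c1)[O-:2])OC.C[CH2:1][Br:3]>>C[CH2:1][O:2][c:7]1cc(nc2c1cc(OC)cc2)-c1cccc(c1)OC.[Br-:3]`

The forecaster pictured a backside attack of O2 on C1, with bromide leaving from the opposite side. You can read the bonds off the drawing yourself: O2-C1 forms and C1-Br3 breaks. So what did the forecaster make of the oxygen? It reasoned that the charge would be spread from O2 through C7 into the ring and onto the ring nitrogen. It mistakenly thought the aryl substituent would spread that charge further, but that group sits meta to O2, where resonance cannot carry the charge. The forecaster judged that O2 would be a weaker nucleophile than an alkoxide. It judged the two methoxy groups too remote to change much.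

And the carbon under attack? The forecaster assumed that the methyl group on C1 would raise the barrier somewhat. It reasoned that weak contacts between the ethyl hydrogens and the delocalized anion would add a little as well. It expected bromide to leave well and the step to be exothermic.

What would all this mean for the geometry? The forecaster argued that exothermicity would favour a somewhat early transition state. It reasoned that the stabilized nucleophile would push the transition state later. It expected the carbon-bromine bond to be clearly stretched and the forming carbon-oxygen bond to stay well above its final length. The forecaster concluded with one number for the barrier and one length for each of the two changing bonds.

Now you can turn to the calculation. As drawn, the step is an SN2 attack on an alkyl halide by an aryloxide. OrbMol v2 (a neural network potential) produced both energies and geometries. Barriers start from the complex of both partners, in gas-phase electronic energy, except where stated.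

How high is the climb? The step comes out with a barrier of 14.3 kcal/mol. The blind forecast of 14.0 kcal/mol for the barrier turned out 0.3 kcal/mol too low. The path was followed from a single starting conformer.

What does the saddle point look like? The computed structure has O2-C1-Br3 at 164° at the saddle. GFN2-xTB gave both the charges and the Wiberg bond orders. Where has the charge gone? The substrate has given up charge at the saddle point, and the bromoethane has taken up charge at the saddle point. How far have the bonds changed? The saddle point carries O2-C1 with a bond order of 0.31 in the transition state, C1-Br3 with a bond order of 0.53 and C7-O2 with a bond order of 1.36.

Now the distances, and you should take the bond that breaks. The reactant side shows C1-Br3 at 1.98 Å at the reactant end of the path, and the saddle point shows a C1-Br3 distance of 2.42 Å at the transition state. The forecast of 2.36 Å for C1-Br3 turned out 0.06 Å too short.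

And the bond that forms? The product side shows O2-C1 measuring 1.44 Å in the path's last minimum, and the saddle point shows O2-C1 at 2.08 Å in the transition state. The forecast of 2.00 Å for O2-C1 turned out 0.08 Å too short. The potential was built to copy ωB97M-V in def2-TZVPD.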